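Let us put both partners on the board and read what is drawn. The first is propane, `C[CH2:1]C`. Its middle carbon C1 carries two methyl groups and the hydrogen H1. The second is `N[C:10](=[C:6]=[O:9])[CH:8]=[O:2]`. Here C10 sits in the middle and bears three things: an amino group, the ketene unit made of C6 and O9, and the aldehyde unit made of C8 and O2. In the product, `C[CH:1](C)[C:6](=[O:9])/[C:10](N)=[CH:8]\[OH:2]`, C1 is attached to C6, and the former H1 is attached to O2.

Now we go through the bonds that change as drawn. C1-C6 forms. O2-H1 forms. C1-H1 breaks. Along the chain between the two ends, C8-O2 drops to a single bond, C10-C8 rises to a double bond, and C6-C10 drops to a single bond. Counting round, we go through C1, H1, O2, C8, C10 and C6, so the reacting atoms close a ring of six atoms.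

What would one expect from this drawing alone? The forecaster reasoned that the alkane bond to hydrogen is strong and unpolarised. It reasoned that the carbon C1 offers no pi system to the ketene. The forecaster concluded that the transfer of H1 to the aldehyde oxygen should be the driving event, so that the bond to hydrogen would stretch while the new carbon-carbon bond would still be long. The forecaster pictured C1 collapsing onto C6 only in a later phase, so the path would run in two stages. It expected a transition state on the product side, because a strong bond would have to be broken on the way up. The forecaster thought that the cost of attacking an unactivated alkane with a neutral ketene should be great.

Now we walk the path. Two conventions come in here: unless something else is named, an energy here is an electronic energy at B3LYP-D3(BJ)/def2-SVP in the gas phase, and a barrier is counted from the complex of the two partners, and bond orders are Wiberg bond orders in the IAO basis.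

We begin at the reactant end and look at where C1 stands relative to C6, and H1 relative to O2: at 3% of the stretch of the path in which the bonds change the electronic energy at B3LYP-D3(BJ)/def2-SVP in the gas phase is 11.6 kcal/mol above the complex of the two partners, with C1-C6 at 2.62 Å (bond order 0.05), O2-H1 at 2.05 Å (0.02), C1-H1 at 1.10 Å (0.86).

Where is the top of the path? The calculation places it like this: the transition state comes at 51% of the stretch of the path in which the bonds change. For the climb itself the calculation gives a barrier of 36.8 kcal/mol in electronic energy above the complex of the two partners at B3LYP-D3(BJ)/def2-SVP in the gas phase. On the same geometries, the second method gives a barrier of 41.0 kcal/mol in electronic energy above the complex of the two partners at ωB97M-V/def2-TZVP//B3LYP-D3(BJ)/def2-SVP in the gas phase. On the height: the blind forecast of 42.0 kcal/mol for the barrier in electronic energy above the complex of the two partners at B3LYP-D3(BJ)/def2-SVP in the gas phase came out 5.2 kcal/mol too high. On the position of the top: the blind forecast that the transition state would be late does not hold: judged by how far the bond changes have come, the transition state is central.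

Next we ask how the bonds to C1 and H1 are spread over the path. For the bond that is given up, C1-H1 is half changed at 50% of the stretch of the path in which the bonds change. For the two that are made, O2-H1 is half changed at 52% of that stretch, and C1-C6 is half changed at 55% of that stretch. On the sequence: the blind forecast that C1-H1 would change before C1-C6 along the path stays open: the calculation does not settle it. On the shape of the path: the forecast that the path would run in two stages does not hold: the path has a single stage.

Finally we look at the product end, at the same distances in the ring: at 98% of the stretch of the path in which the bonds change the electronic energy at B3LYP-D3(BJ)/def2-SVP in the gas phase is 7.8 kcal/mol above the complex of the two partners, with C1-C6 at 1.74 Å (bond order 0.86), O2-H1 at 0.96 Å (0.81), C1-H1 at 1.94 Å (0.03).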